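The phenyl member of this pair is drawn as `c1ccc([N+:9](=[CH2:1])[O-:3])cc1.FC(F)[C:7]#[CH:6]>>FC(F)[C:7]1=[CH:6][CH2:1][N:9](c2ccccc2)[O:3]1`. The second member has `[CH2:1]=[N+:9]([O-:3])CC(=O)OC` as its nitrone, and its partner is the same alkyne, `[CH:6]#[C:7]C(F)F`. In both members C1 is an unsubstituted methylene end, O3 carries the formal negative charge and N9 the formal positive charge. C6 bears a hydrogen and C7 bears the difluoromethyl group. Two bonds form, C1-C6 and O3-C7, and a ring of five atoms closes. The one change is the group on N9: phenyl in one member, (methoxycarbonyl)methyl in the other. N9 forms no new bond of its own; it stands next to C1 and O3, each of which forms one.

The forecaster expected the phenyl ring to conjugate with the nitrone and, mistakenly, to spread the electron density of the dipole into the ring; a phenyl on the central N9 is only cross-conjugated and cannot take up the dipole's negative charge by resonance. On that mistaken premise, the phenyl should lower the donating orbital and weaken its match with the electron-poor alkyne. On the same premise, part of that delocalisation should also be given up as the nitrogen pyramidalises. The forecaster reasoned that the saturated methylene of the other group would prevent such conjugation, and the ester should withdraw only inductively. The forecaster concluded that the (methoxycarbonyl)methyl member would have the lower barrier and expected a clear gap to the phenyl member.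

Unless something else is named, an energy here is an electronic energy at ωB97M-V/def2-TZVP on geometries from B3LYP-D3(BJ)/def2-SVP in the gas phase, and a barrier is counted from the complex of the two partners. The blind forecast that the (methoxycarbonyl)methyl member would have the lower barrier does not hold: the barrier in electronic energy above the complex of the two partners at ωB97M-V/def2-TZVP//B3LYP-D3(BJ)/def2-SVP in the gas phase for the (methoxycarbonyl)methyl member, 14.0 kcal/mol, is higher than that for the phenyl member, 12.3 kcal/mol. On the size of the gap, the blind forecast of 2.5 kcal/mol for the gap by which the (methoxycarbonyl)methyl member would lie below the other, both barriers taken in electronic energy above the complex of the two partners at ωB97M-V/def2-TZVP//B3LYP-D3(BJ)/def2-SVP in the gas phase, came out 4.2 kcal/mol too large. Between the two members, the barrier in electronic energy above the complex of the two partners at ωB97M-V/def2-TZVP//B3LYP-D3(BJ)/def2-SVP in the gas phase of the (methoxycarbonyl)methyl member lies 1.7 kcal/mol above that of the phenyl member.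

The bonds to ask about now are C1-C6 and O3-C7, the two that form; C1 and O3 both stand next to N9. In each member the reacting atoms form a ring of five atoms at the transition state. By bond order is meant the Wiberg bond order in the IAO basis, by charge the IAO charge, at B3LYP-D3(BJ)/def2-SVP. The transition state is early in both members. Bond by bond and atom by atom, the two members are about the same in the mean share of their change in bond order that the two forming bonds have made, the charge on C1, the charge on O3, the charge on C6, the charge on C7 and the synchronicity, all at the transition state.

For the step as a whole, the reaction energy in electronic energy between the minima at the two ends of the path at ωB97M-V/def2-TZVP//B3LYP-D3(BJ)/def2-SVP in the gas phase for the phenyl member, -50.6 kcal/mol, and that for the (methoxycarbonyl)methyl member, -50.0 kcal/mol, are about the same. The optimised geometries carry energies of their own as well. The phenyl member has a barrier of 9.2 kcal/mol in electronic energy above the complex of the two partners at B3LYP-D3(BJ)/def2-SVP in the gas phase for the phenyl member. The (methoxycarbonyl)methyl member shows a barrier of 11.3 kcal/mol in electronic energy above the complex of the two partners at B3LYP-D3(BJ)/def2-SVP in the gas phase for the (methoxycarbonyl)methyl member.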